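`COC[C:5]#[N+:8][S-:2].C[C:4](c1c(F)c(F)c(F)c(F)c1F)=[O:6]`

Two bonds have to be made, C5-C4 and S2-O6, and no bond has to come apart entirely: `COC[C:5]#[N+:8][S-:2].C[C:4](c1c(F)c(F)c(F)c(F)c1F)=[O:6]>>COC[C:5]1=[N:8][S:2][O:6][C@:4]1(C)c1c(F)c(F)c(F)c(F)c1F`. As drawn, from left to right, this step is a 1,3-dipolar cycloaddition of a nitrile sulfide to a carbonyl group. This way round is one of two ways in which these two partners could add; calculation alone does not settle which way such partners take in an experiment.

The nitrile sulfide is a short chain. A methyl group on oxygen leads through a methylene carbon to C5, which is triply bonded to N8, and N8 is bonded to the terminal sulfur S2. As drawn, N8 carries the positive formal charge and S2 the negative one, so the two charges sit on neighbouring atoms, and C5, N8 and S2 make up the three-atom unit. C5 bears the methoxymethyl group, and S2 bears nothing beyond N8. The other molecule is a ketone. Its carbonyl carbon C4 bears a methyl group and a pentafluorophenyl ring, in which each of the five free ring carbons carries a fluorine. C4 is doubly bonded to O6, which has no other neighbour. C5-N8, drawn as a triple bond in the nitrile sulfide, is drawn as a double bond in the product, and C4-O6 drops to a single bond. The product has a new five-membered ring holding one nitrogen, one sulfur, one oxygen and two carbons, and both formal charges are gone. C4 is now a saturated carbon with four different neighbours, and the drawing gives it one configuration.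

Geometries from B3LYP-D3(BJ)/def2-SVP; on them electronic energies in the gas phase, barriers from the separated molecules. This step's barrier is 11.5 kcal/mol at B3LYP-D3(BJ)/def2-SVP and 16.6 kcal/mol at ωB97M-V/def2-TZVP: it moves by +5.1 kcal/mol. In its class the 52 steps computed alike have a median move of +3.0 kcal/mol; the middle eight tenths reach from +2.0 kcal/mol to +4.0 kcal/mol: this step lies over the upper end of that span. The barrier at ωB97M-V/def2-TZVP of a next step computed alike is estimated by its barrier at B3LYP-D3(BJ)/def2-SVP with the class's median added, give or take 1.0 kcal/mol: eight of ten or more of the steps counted came within the allowance. With nothing added this step's barriers at B3LYP-D3(BJ)/def2-SVP and at ωB97M-V/def2-TZVP lie 5.1 kcal/mol apart; the sum comes to 14.5 kcal/mol with the median, 2.1 kcal/mol away: outside the allowance. This step does not belong to the 52 steps counted.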